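Bonds to make and break, read off `CC1CCC[C:2](=[O+:5][O-:7])CCC1>>CC1CCC[C:2]2(CCC1)[O:5][O:7]2`: C2-O7 forms, and C2-O5 drops to a single bond. As drawn, from left to right, this step is a closure of a carbonyl oxide to a dioxirane. Nothing breaks outright as drawn, which is worth noting for later: one new sigma bond, one double bond reduced. On the left stands a single molecule, `CC1CCC[C:2](=[O+:5][O-:7])CCC1`: a carbocycle of eight ring atoms bearing one methyl group, with the carbonyl oxide unit attached. On the right stands a single molecule as well, `CC1CCC[C:2]2(CCC1)[O:5][O:7]2`: the carbocycle spiro-joined to a three-membered ring of one carbon and two oxygens. The methyl carbon hangs on the ring carbon across from C2, with three methylene groups between them on either side. No hydrogen sits on C2, O5 or O7. Left side: O5 carries the formal positive charge and O7, the chain end, the formal negative one. Right side: neither oxygen carries a formal charge. Bond counts, as a check on the drawing: C2 has three neighbours on the left and four on the right; O7 has one bond on the left and two on the right; O5 has three on the left, with the double bond to C2 counted as two, and two on the right. The new C2-O7 bond closes the dioxirane ring, and C2 becomes the spiro atom. In this class one molecule becomes another; the level is B3LYP-D3(BJ)/def2-SVP in the gas phase, for geometries and harmonic frequencies too; a reaction energy here is the product side's energy less the reactant side's, taken between the reactant and the product, each at its lowest located minimum; each species counts as an ideal gas at 1 atm, 298.15 K; what is called the entropy term is minus the temperature times the change of entropy: plus where entropy is lost, minus where it is gained. The electronic reaction energy of this step, -17.7 kcal/mol, becomes -16.3 kcal/mol in free energy: the correction amounts to +1.4 kcal/mol. By itself the entropy term is +1.0 kcal/mol: no molecule is gained or lost, so almost none of the free motion becomes vibration, or vibration free motion; what is left of the correction, +0.4 kcal/mol, is zero-point energy and thermal enthalpy. Across all classes, over 17,607 computed steps in which one molecule becomes another (none larger than 26 non-hydrogen atoms), the corrections have their median at +0.1 kcal/mol; -1.6 kcal/mol to +3.1 kcal/mol holds four in five; without a class to go by, the rule by the count of molecules gives the estimate: the electronic reaction energy itself, with a margin of 3.0 kcal/mol. The 32 steps counted for this class have their median correction at +1.1 kcal/mol, and four in five of the corrections lie between +0.3 kcal/mol and +1.6 kcal/mol; the step told here stands inside that range. On a further step of the class the estimate of the reaction energy in free energy is its electronic reaction energy plus 1.1 kcal/mol, with a margin of 0.8 kcal/mol, that range's farthest reach from its median, which covers at least four in five of the counted steps; it is the correction's spread that the margin measures: how accurate the reaction energy is at this level is another matter; a class whose margin is over half of its median (0.8 kcal/mol on 1.1 kcal/mol) settles the correction's sign in four cases of five and leaves its size between +0.3 kcal/mol and +1.6 kcal/mol: the sign carries over, the amount does not. This step by the count of molecules: -17.7 kcal/mol unchanged, against -16.3 kcal/mol from the calculation, a gap of 1.4 kcal/mol, inside the count's margin of 3.0 kcal/mol. The class's rule, worked likewise: -17.7 kcal/mol plus 1.1 kcal/mol gives -16.6 kcal/mol, and that lies 0.3 kcal/mol from the computed -16.3 kcal/mol, inside the class's margin of 0.8 kcal/mol; on this step the class's rule is the closer of the two.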